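What can we say about this barrier before anything is computed for this molecule? Let us put the two structures on the board and read them. The reactant is `[H]/N=[C:6](/[C:7](N)=[CH:8]\O)[CH2:3]O`, the product `N=[C:6]=[C:7](N)[CH:8](O)[CH2:3]O`.

In the reactant, C6 is the imine carbon. It carries the hydroxymethyl carbon C3 on one side and C7 on the other. C7 bears the amino group and is drawn with a double bond to C8, and C8 holds a hydroxyl group. In the product, C3 has left C6 and now sits on C8. So C3-C6 breaks and C3-C8 forms. The drawing also shows that C7-C8 drops to a single bond, while C7-C6 rises to a double bond, and C6 ends up doubly bonded on both sides, to nitrogen and to C7. The carbon C3 travels from one end of the three-carbon chain C6, C7, C8 to the other, and at the transition state the reacting atoms C3, C6, C7 and C8 form a ring of four atoms.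

Now we ask whether we own a set of relatives of this step, and what binds them.

The members of the class share this much: C3-C8 forms, C3-C6 breaks, and C7-C6 and C7-C8 change their bond order, from one reactant molecule, in the RGD1 data set, computed anew at B3LYP-D3(BJ)/def2-SVP. Nothing else is shared by rule. The numbers of the class are counted over 55 of the reactions of this class from the RGD1 data set that we have computed anew, each with a path of our own that joins its two ends.

We begin with geometry. How far from its two partners does the migrating carbon stand at the saddle points of that set? For the forming bond we have a median C3-C8 length of 1.96 Å at the transition states of the class, with a 90th-percentile C3-C8 length of 2.38 Å. For the breaking bond we have a median C3-C6 length of 1.94 Å, and the spread runs between a 10th-percentile C3-C6 length of 1.76 Å and a 90th-percentile C3-C6 length of 2.33 Å.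

What do these numbers say for our molecule when it is kept out of the count? For the forming bond, the class card's estimate of 1.95 Å for C3-C8 at the transition state, made without this reaction, came out 0.46 Å too short. For the breaking bond, the class card's estimate of 1.94 Å for C3-C6 at the transition state, made without this reaction, came out 0.39 Å too short. The optimised saddle point of our own reaction has C3-C8 at 2.41 Å and C3-C6 at 2.33 Å at the transition state. Which of the two distances is the greater one? Here C3-C8 at the transition state, 2.41 Å, is longer than C3-C6, 2.33 Å.

A length does not yet tell us how much of a bond is left, and for that we turn to bond orders; bond orders are Wiberg bond orders in the IAO basis, at B3LYP-D3(BJ)/def2-SVP. By that measure, C3-C6 is further along than C3-C8 at the transition state. Where along the path does the saddle point lie? In the calculation, the transition state is central.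

Only now do we come to the energies, and we fix the convention once: the level is ωB97M-V/def2-TZVP//B3LYP-D3(BJ)/def2-SVP in the gas phase and the energies are given in electronic energy, unless something else is named; a barrier is counted from the minimum at the reactant end of the path.

How high do the relatives of this step sit? The anchor is a median barrier of the class of 66.0 kcal/mol in electronic energy above the minimum at the reactant end of the path. That is a median over the set, and it belongs to the set, so the next question is what it yields for our molecule. Held against the computed value, the class card's estimate of 65.7 kcal/mol for the barrier in electronic energy above the minimum at the reactant end of the path at ωB97M-V/def2-TZVP//B3LYP-D3(BJ)/def2-SVP in the gas phase, made without this reaction, came out 29.1 kcal/mol too low. How good is this way of estimating across the set itself? The count returns a mean absolute error of 13.1 kcal/mol for the card's own estimate of the barrier in electronic energy (the median of the other members), each member left out in turn.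

What remains is our reaction's own energetics. Between its two ends the path shows a reaction energy of 13.9 kcal/mol in electronic energy between the minima at the two ends of the path at ωB97M-V/def2-TZVP//B3LYP-D3(BJ)/def2-SVP in the gas phase. And the climb for moving C3 from C6 to C8 comes out as a barrier of 94.8 kcal/mol in electronic energy above the minimum at the reactant end of the path at ωB97M-V/def2-TZVP//B3LYP-D3(BJ)/def2-SVP in the gas phase.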